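Study notes, one rearrangement, forecast against calculation. The forecaster could see the structures, the bonds that change, the level, the medium and what was asked. It saw no energy, no distance, no bond order and no charge from the calculation. This is what it had in front of it: `C[C@@:5](c1ccccc1F)([CH2:2][CH:9]=[CH2:8])[CH:7]=[CH2:6]>>C/[C:5](c1ccccc1F)=[CH:7]/[CH2:6][CH2:8][CH:9]=[CH2:2]`.

As drawn, from left to right, this step is a Cope rearrangement.

Reading the left side first. C5 is a quaternary carbon with four carbon neighbours: a methyl group, a fluorinated aryl ring, C7 and C2. C7 belongs to a vinyl arm, with a double bond between C7 and C6. C2 is a methylene group that leads on to C9, and C9 holds a double bond to the terminal carbon C8. Walking along the chain from C6 to C8 gives six carbons: C6, C7, C5, C2, C9, C8. The two ends of that chain are the atoms that join, and the bond in its middle is the one that goes. C2-C5 breaks. C8-C6 forms. C8-C9 drops to a single bond, and C7-C6 drops to a single bond. C5-C7 rises to a double bond, and C9-C2 rises to a double bond. On the right side, C5 carries the methyl group, the aryl ring and a double bond to C7, and the chain beyond C6 finishes in a terminal double bond between C9 and C2. Everything so far can be read off the drawing.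

From there the forecaster reasoned toward a barrier. It reasoned that the aryl ring would stabilise the allyl-like character developing at C5. The forecaster judged the step exothermic because the product would carry a trisubstituted double bond conjugated with the ring, in place of a monosubstituted terminal one. It expected both effects to pull the barrier below what the unsubstituted parent would need.

Then the geometry. The forecaster thought the aryl group on the breaking bond would make the transition state looser, with C2-C5 already well stretched. The forecaster argued that the exothermic step would pull the transition state toward the reactant side, with C8-C6 still long and longer than C2-C5. The forecaster concluded that the transition state would be early, with the breaking bond partly lost and the new bond only loosely established.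

Now the calculation, in the order of those questions. Here the level is ωB97M-V/def2-TZVP//B3LYP-D3(BJ)/def2-SVP in the gas phase, energies are told in free energy (low modes after Grimme, 1 atm) and a barrier is measured from the reactant at its lowest located minimum, save where something else is named. The step faces a barrier of 38.0 kcal/mol in free energy (low modes after Grimme, 1 atm) above the reactant at its lowest located minimum at ωB97M-V/def2-TZVP//B3LYP-D3(BJ)/def2-SVP in the gas phase. The blind forecast of 30.5 kcal/mol for the barrier in free energy (low modes after Grimme, 1 atm) above the reactant at its lowest located minimum at ωB97M-V/def2-TZVP//B3LYP-D3(BJ)/def2-SVP in the gas phase was 7.5 kcal/mol too low. The overall balance of the step is a reaction energy of -5.3 kcal/mol in free energy (low modes after Grimme, 1 atm) between the reactant and the product, each at its lowest located minimum at ωB97M-V/def2-TZVP//B3LYP-D3(BJ)/def2-SVP in the gas phase.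

Next come the two bonds that carry the rearrangement, starting with the one that goes. The path opens with a C2-C5 distance of 1.56 Å at the reactant end of the path and arrives at a C2-C5 distance of 2.14 Å at the transition state. The forecast of 2.05 Å for C2-C5 was 0.09 Å too short, which counts as a hit.

Then the new bond, read backwards from the product. The path closes with a C8-C6 distance of 1.55 Å at the product end of the path, and the saddle point sits at a C8-C6 distance of 2.15 Å at the transition state. The forecast of 2.30 Å for C8-C6 was 0.15 Å too long, which counts as a hit. Set side by side, C8-C6 at the transition state, 2.15 Å, and C2-C5, 2.14 Å, are about the same.

The next thing to read is bond order. The bond orders are of Wiberg's kind, in the IAO basis and the charges are IAO charges, at B3LYP-D3(BJ)/def2-SVP. The saddle point has C8-C6 with a bond order of 0.42 at the transition state and C2-C5 with a bond order of 0.45. The bonds drawn double on the left stand at C8-C9 with a bond order of 1.47 and C7-C6 with a bond order of 1.49. The bonds drawn double on the right stand at C9-C2 with a bond order of 1.43 and C5-C7 with a bond order of 1.36. Along the path the bonds change in one stage. Put as progress, C8-C6 stands at 43% of its change in bond order at the transition state, and C2-C5 stands at 54% of its change in bond order. The two forming and breaking bonds have made 48% of their change in bond order on average. As for where the saddle point lies on the path, the blind forecast that the transition state would be early does not hold: the saddle point is central.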